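In `[CH2:6]=[S+:4][O-:7].C/[CH:8]=[CH:3]\c1cc(F)cc(F)c1>>C[C@@H:8]1[CH2:6][S:4][O:7][C@@H:3]1c1cc(F)cc(F)c1`, the bonds C6-C8 and O7-C3 have to be made: what stands on each side of the step, what else changes between the atoms, and what does the calculation say of a further step of its class?

As drawn, from left to right, this step is a 1,3-dipolar cycloaddition of a sulfine (a thiocarbonyl oxide) to an alkene.

The sulfine is a chain of three atoms: the methylene carbon C6 is doubly bonded to S4, which carries the formal positive charge, and O7, singly bonded to S4, carries the formal negative charge. The alkene is drawn cis, with C8 and C3 joined by the double bond. C8 bears a methyl group and one hydrogen; C3 bears one hydrogen and a phenyl ring with fluorine at both positions meta to C3. C6-S4 drops to a single bond. C8-C3 drops to a single bond. No pair of atoms bonded on the left comes apart on the right. The right side is one molecule, a ring of five atoms that runs C8, C6, S4, O7, C3 and closes back to C8, with three carbons, one sulfur and one oxygen. S4 and O7 carry no formal charge there. C8 and C3 are both stereocentres in the drawing.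

All energies are electronic energies in the gas phase; the geometries come from B3LYP-D3(BJ)/def2-SVP and stay the same at both levels; a reaction energy is the difference between the separate, relaxed molecules of the two sides. At B3LYP-D3(BJ)/def2-SVP this step's reaction energy is -44.7 kcal/mol; at B3LYP-D3(BJ)/def2-TZVP it is -26.9 kcal/mol; the shift is +17.8 kcal/mol. In this class, with 512 steps counted, the same change of level shifts the reaction energy by +18.3 kcal/mol in the median, by +17.3 kcal/mol to +19.8 kcal/mol in eight of ten; this step is among those counted and lies inside that span. As to a further step of the class, add 18.3 kcal/mol to the value at B3LYP-D3(BJ)/def2-SVP, and the result estimates its reaction energy at B3LYP-D3(BJ)/def2-TZVP, give or take 1.5 kcal/mol, as far as that span reaches from the median; what the margin covers is the shift's spread among the counted steps, not the error of either level. Worked on this step, -44.7 kcal/mol plus 18.3 kcal/mol makes -26.4 kcal/mol; the value computed at B3LYP-D3(BJ)/def2-TZVP is -26.9 kcal/mol, a gap of 0.5 kcal/mol, inside the margin.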